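`C[CH:10]1[CH2:2][C:12](=O)[CH:7]1N>>C/[CH:10]=[CH:7]\N.O=[C:12]=[CH2:2]` goes up on the left of the board, and we begin with its four named atoms, which are the four members of a carbon ring. C10 is a ring carbon with one hydrogen and a methyl group on it. C2 is the ring methylene next to C10. C12 is the carbonyl carbon, bonded to C2 on one side and to C7 on the other, with its oxygen outside the ring. C7 is the ring carbon that carries the amino group and one hydrogen, and its bond to C10 completes the ring. We are looking at a cyclobutanone, `CC1CC(=O)C1N`, with an amino group beside the carbonyl group and a methyl group on the next ring carbon.

`C[C:3](=[CH2:4])[NH:13]/[C:11](C)=[N:9]\[H]>>C[C:11]#[N:9].C[C:3]([CH3:4])=[NH:13]` goes up on the right, and here we name six atoms. C4 is a terminal methylene, double-bonded to C3. C3 bears a methyl group and is singly bonded to N13. N13 is a nitrogen with one hydrogen, and it links C3 to C11. C11 bears a methyl group of its own and is double-bonded to N9. N9 is an imine nitrogen, and H9 is the hydrogen on it. The molecule is an open chain, an amidine whose amine nitrogen carries an isopropenyl group.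

Now we mark what changes on the left. C7-C12 breaks, and the amino-bearing carbon lets go of the carbonyl carbon. C10-C2 breaks, and the methyl-bearing carbon lets go of the methylene. The two ring bonds that remain change their order: C7-C10 rises to a double bond, and C2-C12 rises to a double bond. Nothing new is joined. The atoms whose bonds change make up a ring of four at the saddle point. What we hold at the end is `C/[CH:10]=[CH:7]\N`, an enamine with the methyl group on one alkene carbon and the amino group on the other, and `O=[C:12]=[CH2:2]`, ketene, in which C12 is double-bonded both to oxygen and to C2. The ring is gone, and each fragment has a carbon-carbon double bond that the cyclobutanone did not have.

On the right, N9-H9 breaks and C4-H9 forms: the hydrogen leaves the imine nitrogen and ends on the methylene carbon, which becomes a methyl group. N13-C11 breaks, and the chain parts at that place. C11-N9 rises to a triple bond, N13-C3 rises to a double bond, and C3-C4 drops to a single bond. Going round from H9 through C4, C3, N13, C11 and N9, we count a ring of six at the saddle point. The fragments are `C[C:11]#[N:9]`, acetonitrile, and `C[C:3]([CH3:4])=[NH:13]`, the imine of acetone, with two methyl groups on C3.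

We step back and read the two drawings side by side. Each reactant carries nitrogen and at least one methyl group, and each ends as two fragments with new multiple bonds. The first reaction starts from a ring and has an oxygen; the second reaction starts from a chain and has none. In the first reaction the two bonds that break join carbon to carbon. In the second reaction one of them joins nitrogen to hydrogen and the other nitrogen to carbon, and a new bond from carbon to hydrogen appears.

We also count bonds to hydrogen off the drawings. The cyclobutanone has three on its methyl group, one on C10, two on C2, one on C7 and two on the amino nitrogen, nine in all. The amidine has three on each of its two methyl groups, two on C4, one on N13 and one on N9, ten in all.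

Read side by side, one or more of the bonds that form or break in the second reaction end at a hydrogen atom, in the first reaction none does; both start from one molecule and end as more than one.

Each barrier is counted from the minimum at the reactant end of the path; all stand at ωB97M-V/def2-TZVP on geometries from B3LYP-D3(BJ)/def2-SVP in the gas phase. Temperature 298.15 K; zero-point and thermal terms from a frequency calculation at B3LYP-D3(BJ)/def2-SVP. For the first reaction, in kcal/mol: 48.5 in electronic energy, 46.5 with zero-point energy, 46.3 as an enthalpy, 47.1 as a free energy (harmonic, 1 atm), 46.8 as a free energy (low modes after Grimme, 1 M). From electronic energy to free energy, the second reaction's barrier in kcal/mol reads 46.5 (electronic energy), 41.9 (zero-point energy added), 41.8 (enthalpy), 41.9 (free energy, harmonic, 1 atm), 42.0 (free energy, low modes after Grimme, 1 M). A move of the standard state from 1 atm to 1 M changes neither free-energy barrier: one species goes in and one saddle point comes out in each reaction. Apart from the standard state, the last step moves the first reaction's barrier by -0.3 and the second's by +0.1 kcal/mol: the low modes' treatment after Grimme.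

With the ring cleavage on the left and the hydrogen transfer on the right, the computed result is that in electronic energy the first reaction's barrier is the higher by 2.0 kcal/mol, in free energy (low modes after Grimme, 1 M) by 4.8 kcal/mol: the gap has grown by 2.8 kcal/mol. Where the cyclobutanone parts carbon from carbon and the amidine also hands a hydrogen across, zero-point energy shifts the second reaction's barrier by -4.6 and the first reaction's by -2.0 kcal/mol; 2.6 kcal/mol lies between the two steps, and the lower one is the second reaction's. Recall the bonds to hydrogen counted off the drawings: above 2,500 cm-1 the first reaction has nine modes in the reactant and nine at the saddle point, the second ten and nine; in both the first count equals the number of bonds to hydrogen atoms. N9-H9 breaks on the way to the nitrile, and the modes above 2,500 cm-1 move the first reaction's barrier by +0.4 and the second's by -5.4 kcal/mol: the second reaction's part is the lower by 5.8 kcal/mol; all other modes together move the first's by -2.4 and the second's by +0.8 kcal/mol. In our pair H9 is the one hydrogen among the named atoms, and the zero-point step is the lower where a hydrogen is among the atoms whose bonds form or break, as in 78 of 100 pairs of this kind. The modes above 2,500 cm-1 are the stretches of the bonds to hydrogen; in the second reaction the hydrogen whose bond breaks has no such stretch at the saddle point, and that stretch's zero-point energy comes off the barrier. For the cyclobutanone that splits in two, among the 2,894 reactions from one molecule with no hydrogen among the atoms whose bonds form or break, whose changing bonds close a ring of four, the zero-point step has a median of -1.9 and its first and last tenth at -3.3 and -0.8 kcal/mol: the first reaction's, -2.0 kcal/mol, lies between these two tenths. Turning to the amidine, the calculation finds that the second reaction's zero-point step, -4.6 kcal/mol, lies between the first and the last tenth of the 268 reactions from one molecule, where a hydrogen goes from nitrogen to carbon: median -3.8, first and last tenth -5.5 and -2.9 kcal/mol.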